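Here is a ring closure between a chain of nitrogens and a terminal alkyne: how high is its barrier, and how far does that figure differ from one surrounding to another?

Look at what sits on the reacting atoms in `C/[N:4]=[N+:5](\C)[N-:8]c1ccc(F)cc1.C[C:9]#[CH:3]>>C[N:4]1[N:5](C)[N:8](c2ccc(F)cc2)[C:9](C)=[CH:3]1`. The left-hand molecule is a chain of three nitrogens, N4, N5 and N8. N4 carries a methyl group and is joined by a double bond to N5. N5 carries a second methyl group and the formal plus charge. N8, at the other end, carries the formal minus charge and a phenyl ring with a fluorine para to N8. The right-hand molecule holds a carbon-carbon triple bond between C3 and C9. C3 is the terminal carbon and carries a hydrogen, while C9 carries a methyl group.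

Now read across the arrow. The ends of the nitrogen chain are N4 and N8, and the ends of the triple bond are C3 and C9. The drawing fixes the pairing: the methyl-bearing N4 joins the hydrogen-bearing C3, and the aryl-bearing N8 joins the methyl-bearing C9. N4-C3 and N8-C9 form in the same step. The product is a ring of five atoms, N4, N5, N8, C9 and C3, drawn with no formal charges. Every substituent stays on its atom, and N5-N8 is drawn as a single bond on both sides. The transition state between these two sides has the reacting atoms in a ring of five atoms. That one saddle point is what we need to price.

No structure was relaxed in a solvent: each number there rests on single points at the gas-phase geometries and is set against the gas phase; energies are electronic, at B3LYP-D3(BJ)/def2-SVP, the barrier counted from the complex of the two partners; 0.5 kcal/mol or less counts as about the same. For the addition across N4 and N8, the calculation gives a barrier of 21.1 kcal/mol in the gas phase. With the conductor-like model, acetonitrile raises the barrier by 0.6 kcal/mol; toluene raises it by 0.4 kcal/mol: the second counts as about the same as in the gas phase. With SMD, acetonitrile raises the barrier by 0.3 kcal/mol; toluene leaves it unchanged to the tenth of a kcal/mol: both count as about the same as in the gas phase. For each solvent the two continuum models, the conductor-like one and SMD, give barriers within 0.5 kcal/mol of each other. By charge is meant the IAO charge. The labelled atoms are the chain nitrogens N4, N5 and N8 and the alkyne carbons C3 and C9: N4-C3 and N8-C9 form, N4-N5 drops to a single bond, and C3-C9 drops to a double bond. Signs aside, the labelled atoms bear 0.25 e less charge at the transition state than at the reactant end of the path. Take 100 steps computed alike whose labelled atoms bear over 0.10 e less charge, signs aside, at the transition state: acetonitrile in the conductor-like model lowers the barrier in 31 of them, leaves it about the same in 35 and raises it in 34; this step is among the 34 with the higher barrier; in SMD acetonitrile leaves this step's barrier about the same.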